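Let's start with the structures, class: `C[C@@H:6]1[CH:5]=[C:9](Br)[CH2:1][C:7](=O)[O:4]1>>C/[CH:6]=[CH:5]/[C:9](Br)=[CH2:1].O=[C:7]=[O:4]`. What sits on or next to the reacting atoms? C6 carries a methyl group and is bonded to the ring oxygen O4. C7 is a carbonyl carbon, joined to O4 and to the methylene carbon C1. C9 carries the bromine and is the neighbour of C1, while C5 bears one hydrogen and stands between C9 and C6. The ring as drawn has six atoms.

Which bonds have to change? C1-C7 breaks and C6-O4 breaks. C1-C9 rises to a double bond, C5-C6 rises to a double bond and O4-C7 rises to a double bond, while C9-C5 drops to a single bond. O4 and C7 end up in carbon dioxide; C6 keeps its methyl group and C9 keeps its bromine. The step drawn here, read from left to right, is a retro-hetero-Diels-Alder loss of carbon dioxide from a 3,6-dihydro-2-pyranone to a diene.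

The saddle point and the minima on both sides were optimised at B3LYP-D3(BJ)/def2-SVP, and every other level is a single point on those geometries. You take B3LYP/def2-SVP next, then B3LYP-D3(BJ)/def2-TZVP. So what is open? How high is the barrier at each level, and how far apart do the numbers lie?

What follows is electronic energy at B3LYP-D3(BJ)/def2-SVP in the gas phase wherever nothing else is named, with each barrier counted from the reactant at its lowest located minimum. What does the level of the geometry itself give? The calculation finds a barrier of 35.2 kcal/mol in electronic energy above the reactant at its lowest located minimum at B3LYP-D3(BJ)/def2-SVP in the gas phase. And the next level? Here you get a barrier of 35.8 kcal/mol in electronic energy above the reactant at its lowest located minimum at B3LYP/def2-SVP//B3LYP-D3(BJ)/def2-SVP in the gas phase. What about the remaining one? That single point gives a barrier of 32.3 kcal/mol in electronic energy above the reactant at its lowest located minimum at B3LYP-D3(BJ)/def2-TZVP//B3LYP-D3(BJ)/def2-SVP in the gas phase.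

Now the energy between the two sides of the step, in the same order of levels. The level of the geometry gives a 2.2 kcal/mol reaction energy in electronic energy between the separate, relaxed molecules of the two sides at B3LYP-D3(BJ)/def2-SVP in the gas phase. Next stands a -2.4 kcal/mol reaction energy in electronic energy between the separate, relaxed molecules of the two sides at B3LYP/def2-SVP//B3LYP-D3(BJ)/def2-SVP in the gas phase. The remaining single point gives a -3.9 kcal/mol reaction energy in electronic energy between the separate, relaxed molecules of the two sides at B3LYP-D3(BJ)/def2-TZVP//B3LYP-D3(BJ)/def2-SVP in the gas phase.

How far does each single-point barrier lie from the one at the geometry's own level? Going from B3LYP-D3(BJ)/def2-SVP to B3LYP/def2-SVP//B3LYP-D3(BJ)/def2-SVP, in electronic energy in the gas phase, moves the barrier, counted from the reactant at its lowest located minimum, by 0.6 kcal/mol, which counts as about the same. As for the remaining level, going from B3LYP-D3(BJ)/def2-SVP to B3LYP-D3(BJ)/def2-TZVP//B3LYP-D3(BJ)/def2-SVP, in electronic energy in the gas phase, lowers the barrier, counted from the reactant at its lowest located minimum, by 2.9 kcal/mol. Outside that comparison, ωB97M-V/def2-TZVP, which benchmarks usually find more accurate, gives this step a barrier of 41.0 kcal/mol on the same geometries. ωB97M-V/def2-TZVP also gives this step a reaction energy of +2.1 kcal/mol, though there it is not clearly the better level. Whether the step is uphill or downhill therefore depends on the level.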